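Start with the ring of atoms in which the bonds change, and for that you need the reaction in front of you: `Cl[C:7](=[CH2:2])[CH:4]=[O:8].C1[CH:5]=[CH:9]1>>Cl[C:7]1=[CH:4][O:8][C@H:9]2C[C@H:5]2[CH2:2]1`. Can you pick out the ring? Walk along C2, C7, C4 and O8 in the left-hand molecule, then cross to C9 and C5 in the right-hand one and back to C2. At the transition state these reacting atoms form a ring of six atoms, and its shape is endo.

The step drawn here, read from left to right, is a hetero-Diels-Alder reaction of a heterodiene with an alkene.

What are the two molecules? The heterodiene, `[CH2:2]=[C:7](Cl)[CH:4]=[O:8]`, is an unsaturated aldehyde: C2 is double-bonded to C7, C7 is singly bonded to C4, and C4 is double-bonded to O8. The alkene, `[CH:9]1=[CH:5]C1`, is cyclopropene, with its double bond between C5 and C9.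

What sits on the reacting atoms? C2 is a methylene end and carries two hydrogens. C7 bears the chlorine. C4 bears the aldehyde hydrogen, and O8 carries no substituent. On the other partner, C5 and C9 bear one hydrogen each. Each of them is also bonded to the ring methylene carbon, the third member of the three-membered ring, and that carbon is no reacting atom.

Which bonds form? Two new bonds: C2-C5 joins the methylene end to one alkene carbon, and O8-C9 joins the carbonyl oxygen to the other alkene carbon.

And the bonds already there? C7-C4 rises to a double bond. C2-C7 drops to a single bond, C4-O8 drops to a single bond, and C5-C9 drops to a single bond. Nothing is lost from either partner, and no atom leaves.

What do you have at the end? The product is `Cl[C:7]1=[CH:4][O:8][C@H:9]2C[C@H:5]2[CH2:2]1`. Read its new ring atom by atom: C2, C7, C4, O8, C9, C5. The chlorine is still on C7, which is now double-bonded to C4, and C4 is bonded to O8 as an enol ether carbon. The three-membered ring is still there, and it shares C5-C9 with the new ring. C5 and C9 are drawn as stereocentres, each with its hydrogen.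

How far a bond has come means the share that it has made of its change in Wiberg bond order between the path's two ends; energies are electronic, at B3LYP-D3(BJ)/def2-SVP, in the gas phase, counted from the complex of the two partners. This step's barrier is 9.6 kcal/mol and its reaction energy -52.8 kcal/mol. The saddle point has C2-C5 at 2.13 Å (bond order 0.37) and O8-C9 at 2.30 Å (bond order 0.20). 28%: so far, on the mean, the two forming bonds have come at the saddle point; over 165 steps of the class, computed alike, the median is 35%, and the middle eight tenths run from 28% to 42%: this step lies at the lower edge of that span, within a point of its end. Halved at the median of their reaction energies, -29.0 kcal/mol, these steps show a median of 30% at the saddle points of the more downhill half and of 39% in the other half: in this class the bonds have come less far at the saddle points of the more downhill steps; this step is of the more downhill half. Three classes computed alike, in the order of their median reaction energies, each with that median and with the median of how far the bonds have come at its saddle points: 166 steps of the kind a 1,3-dipolar cycloaddition of a nitrile ylide to an alkene: -61.9 kcal/mol, 23%; this step's own class, 165 steps: -29.0 kcal/mol, 35%; 143 steps of the kind a [2+2] cycloreversion of a beta-lactone to a ketene and a carbonyl compound: +25.4 kcal/mol, 62%. In 63 of every 100 steps of this step's class the bond that stands in C2-C5's place is further along at the saddle point than the one in O8-C9's, in 0 the other way round; in 37 the two are level or no call can be made; in this step C2-C5 is the further along. Within 7 points of the median of this step's class: there lie eight of ten or more of its steps, and so much a next step of the class has to allow for; less far the more downhill that next step is. At the more reliable ωB97M-V/def2-TZVP the median reaction energy for the 1,3-dipolar cycloaddition of a nitrile ylide to an alkene would be about -70 kcal/mol in place of -61.9 kcal/mol.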